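A: Take the bonds in `[C@H]12CN([C@H]3C[C@]1(c1ccc(OC[CH:7]=[CH2:5])[c:3]c1O2)CCC3)C>>c1c2[c:3](c3c([C@]45C[C@H](N(C[C@@H]4O3)C)CCC5)c1)[C@H:7]([CH2:5])CO2`: C7-C3 forms and C5-C7 becomes a single bond. Nothing is drawn as breaking.

B: What sits on those atoms?

A: C3 is the radical carbon of the aryl ring. It lies between the ring carbon that carries the allyl ether oxygen and the ring carbon that carries the oxygen of the fused ring. C7 is the inner carbon of the allyl group, bonded to the methylene on that ether oxygen, and C5 is the terminal methylene.

B: So the chain on one neighbour of C3 reaches round to C3 itself. What does the drawn product hold?

A: C7 is bonded to C3 and carries C5, a methylene radical outside the new ring. The drawing shows a closure of a five-membered ring by an aryl radical at an allyl group.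

B: What is the length of the double bond in the reactant?

A: The allyl group has C5-C7 of length 1.32 Å at the path's start.

B: And at the transition state, how far apart are C7 and C3, and what has become of C5-C7?

A: The optimised structure has C7-C3 measuring 2.34 Å in the transition state beside C5-C7 measuring 1.34 Å in the transition structure.

B: And in the product?

A: The calculation finds C7-C3 measuring 1.52 Å at the path's end and C5-C7 measuring 1.48 Å at the product end.

B: Now the energies. What are they counted from?

A: Here, the measure is gas-phase electronic energy, from the minimum at the start of the path. The source of structures and energies is the neural network potential OrbMol v2.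

B: How large is the barrier?

A: This step has a barrier of 2.0 kcal/mol. The path was traced from one initial conformer.

B: And the energy of the product side?

A: The step comes with a reaction energy of -35.7 kcal/mol, from one end of the path to the other. The potential was built to copy ωB97M-V in def2-TZVPD.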